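Notes to self on what "the barrier" of this cycloaddition means. Start from the drawings. The diene is `CS[c:9]1[cH:2][cH:5][cH:6]o1`: a five-membered ring with one oxygen, a methylthio group on C9, and hydrogens on C2, C5 and C6. The partner is `[CH2:7]=[C:4](C)C=O`, where C4 carries a methyl group and the aldehyde group and C7 is a plain methylene end. C9-C7 forms and C6-C4 forms, C2-C5 rises to a double bond while C4-C7, C9-C2 and C5-C6 drop to single bonds, and the product `CS[C@@:9]12[CH:2]=[CH:5][C@@H:6](O1)[C@:4](C)(C=O)[CH2:7]2` is an oxygen-bridged bicycle with a quaternary C4. The reacting atoms make a ring of six at the saddle point, which is endo with the enal s-cis.

From the structures alone, the forecaster reasoned that the sulfur group should feed electrons into the diene and help the reaction along. It mistakenly thought that the pairing of the substituted ring carbon with the unsubstituted alkene end should be the electronically matched one (the sulfur group in fact makes C6 the diene's nucleophilic end, so the matched pairing is C6 with C7). Against that, the forecaster argued that building a quaternary carbon would cost something, and that the extra methyl would blunt the aldehyde's pull. For the reaction energy, the forecaster reasoned that the ring would give up its cyclic stabilisation against two new sigma bonds, so the release should stay limited.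

Convention before any energy: what follows is electronic energy at ωB97M-V/def2-TZVP on geometries from B3LYP-D3(BJ)/def2-SVP in the gas phase wherever nothing else is named, with each barrier counted from the separated molecules. The saddle point then comes with a 22.0 kcal/mol barrier in electronic energy above the separated molecules at ωB97M-V/def2-TZVP//B3LYP-D3(BJ)/def2-SVP in the gas phase. The blind forecast of 22.0 kcal/mol for the barrier in electronic energy above the separated molecules at ωB97M-V/def2-TZVP//B3LYP-D3(BJ)/def2-SVP in the gas phase came out exactly right, which counts as a hit. On the product side, the blind forecast of -14.0 kcal/mol for the reaction energy in electronic energy between the separate, relaxed molecules of the two sides at ωB97M-V/def2-TZVP//B3LYP-D3(BJ)/def2-SVP in the gas phase came out 3.1 kcal/mol too low.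

Now the kinds of energy, one after another. With vibrations in, going from electronic energy to electronic energy with zero-point energy at B3LYP-D3(BJ)/def2-SVP in the gas phase raises the barrier, counted from the separated molecules, by 1.2 kcal/mol. Next, going from electronic energy to enthalpy at B3LYP-D3(BJ)/def2-SVP in the gas phase moves the barrier, counted from the separated molecules, by 0.5 kcal/mol, which counts as about the same. The free energy is where the count changes: going from electronic energy to free energy (harmonic, 1 atm) at B3LYP-D3(BJ)/def2-SVP in the gas phase raises the barrier, counted from the separated molecules, by 14.9 kcal/mol. The treatment of low modes after Grimme gives each vibration an entropy between that of a harmonic oscillator and that of a free rotor, closer to the rotor the softer the vibration is, while zero-point energy and enthalpy stay harmonic. With that treatment and the other standard state, the same saddle point has a 35.3 kcal/mol barrier in free energy (low modes after Grimme, 1 M) above the separated molecules at ωB97M-V/def2-TZVP//B3LYP-D3(BJ)/def2-SVP in the gas phase.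

Last, the starting point of the count. The two partners form a complex, and from it the calculation has a 22.7 kcal/mol barrier in electronic energy above the complex of the two partners at ωB97M-V/def2-TZVP//B3LYP-D3(BJ)/def2-SVP in the gas phase. On the geometry level itself, counted from the complex of the two partners the barrier in electronic energy at B3LYP-D3(BJ)/def2-SVP in the gas phase is 3.3 kcal/mol higher than counted from the separated molecules. One caution: in a basis of this size each partner borrows the other's basis functions once the two are close, which lowers the complex and the transition state by a few kcal/mol against the separated molecules (basis-set superposition).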